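`C[O:2][CH2:3]/[N:6]=[CH:5]\C=O`

C5-O2 and C3-O2 are the bonds to be made and broken in `C[O:2][CH2:3]/[N:6]=[CH:5]\C=O>>C[O:2][CH:5](C=O)[N:6]=[CH2:3]`. A class means here the same pattern of bonds that form, break or change their order, between the same elements; its members are steps of two public data sets, computed anew.

What is the reactant? It is a neutral open-chain imine, with no ring and no formal charge. Its nitrogen, N6, carries a double bond to C5 and a single bond to C3. C5 bears one hydrogen and a formyl group. C3 is a methylene carbon with two hydrogens, and it links N6 to O2, the oxygen of a methoxy group.

Which atom does O2 leave, and which does it reach? O2 leaves C3 and binds to C5, taking its methyl group with it. C5-O2 forms and C3-O2 breaks. C5-N6 drops to a single bond, and C3-N6 rises to a double bond. No hydrogen changes its place.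

Which atoms take part in the change? O2, C3, N6 and C5 are the reacting atoms, and at the saddle point they form a ring of four atoms. The formyl group stays attached to C5, and the methyl group stays attached to O2; neither holds a bond that changes.

What is new in the product? It is again an open-chain imine, and C3 is now a methylene end on N6. C5 is a saturated carbon bearing four different groups: a hydrogen, the formyl group, the methoxy group and N6. The structure is drawn with no configuration at C5.

Counted from the minimum at the reactant end of the path: electronic energies, gas phase, geometries from B3LYP-D3(BJ)/def2-SVP throughout.

From B3LYP/def2-SVP to B3LYP-D3(BJ)/def2-SVP this step's barrier goes from 64.0 kcal/mol to 62.6 kcal/mol: by -1.4 kcal/mol.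

Over 72 steps of the class, computed alike, that change has a median of -0.7 kcal/mol; its middle eight tenths run from -1.3 kcal/mol to -0.2 kcal/mol: this step lies under the lower end of that span.

For a next step of this class computed alike: add the class's median to the barrier at B3LYP/def2-SVP and allow for 0.6 kcal/mol: in eight of ten or more of these steps the sum lay that near the barrier at B3LYP-D3(BJ)/def2-SVP.

On this step itself 64.0 kcal/mol with the median added gives 63.3 kcal/mol, 0.7 kcal/mol from the 62.6 kcal/mol at B3LYP-D3(BJ)/def2-SVP: outside that allowance; without the median added the miss is 1.4 kcal/mol; this step is one of the 72 steps counted.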